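What sits on the reacting atoms? In `CC(=O)[N-:2][N+:5](C)=[CH2:3]` a chain of three atoms runs from C3 through N5 to N2. C3 is an unsubstituted methylene end, N5 carries a methyl group and the formal positive charge, and N2 carries an acetyl group and the formal negative charge. In `CO[C:4]#[C:6]C` the triple bond joins C4, which bears the methoxy group, to C6, which bears a methyl group.

Which bonds must change? C3-C4 forms and N2-C6 forms. The product `CO[C:4]1=[C:6](C)[N:2](C(C)=O)[N:5](C)[CH2:3]1` holds a five-membered ring. C3-N5 drops to a single bond, and C4-C6 drops to a double bond that still carries the methoxy group.

How high would one set the climb from the structures alone? The forecaster reasoned that the acetyl group on the terminal nitrogen steadies the three-atom partner and makes it less reactive. It reasoned that a linear alkyne must bend on the way up and should therefore be a poorer partner than an alkene. The forecaster thought that the methoxy group helps by narrowing the orbital gap between the partners. It expected some binding within the preformed complex to be given up, and it expected this to add to the climb.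

What would the energy released be? The forecaster argued that two new single bonds should replace two pi components in an unstrained ring, so a large release was expected. It reasoned that this release should be trimmed because part of the acetyl conjugation is lost.

A convention comes ahead of any energy: barriers are counted from the complex of the two partners; unless something else is named they are given in electronic energy, in the gas phase, at ωB97M-V/def2-TZVP//B3LYP-D3(BJ)/def2-SVP. For this saddle point the calculation gives a barrier of 16.0 kcal/mol in electronic energy above the complex of the two partners at ωB97M-V/def2-TZVP//B3LYP-D3(BJ)/def2-SVP in the gas phase. On the height of the climb, the blind forecast of 20.0 kcal/mol for the barrier in electronic energy above the complex of the two partners at ωB97M-V/def2-TZVP//B3LYP-D3(BJ)/def2-SVP in the gas phase lies 4.0 kcal/mol over the calculated value. The path ends with a -59.5 kcal/mol reaction energy in electronic energy between the minima at the two ends of the path at ωB97M-V/def2-TZVP//B3LYP-D3(BJ)/def2-SVP in the gas phase. The blind forecast of -42.0 kcal/mol for the reaction energy in electronic energy between the minima at the two ends of the path at ωB97M-V/def2-TZVP//B3LYP-D3(BJ)/def2-SVP in the gas phase lies 17.5 kcal/mol over the calculated value.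

What do other levels make of the same geometries? Side by side, the barrier in electronic energy above the complex of the two partners in the gas phase, always with the saddle point and the minima on both sides as optimised at B3LYP-D3(BJ)/def2-SVP, comes to 12.2 kcal/mol at B3LYP-D3(BJ)/def2-SVP, 14.4 kcal/mol at B3LYP-D3(BJ)/def2-TZVP, 11.0 kcal/mol at PBE0-D3(BJ)/def2-SVP, 16.3 kcal/mol at ωB97X-D/6-311+G(d,p) and 16.0 kcal/mol at ωB97M-V/def2-TZVP. Against the geometry's own level, going from B3LYP-D3(BJ)/def2-SVP to B3LYP-D3(BJ)/def2-TZVP//B3LYP-D3(BJ)/def2-SVP, in electronic energy in the gas phase, raises the barrier, counted from the complex of the two partners, by 2.2 kcal/mol. With the other functional in the same basis, going from B3LYP-D3(BJ)/def2-SVP to PBE0-D3(BJ)/def2-SVP//B3LYP-D3(BJ)/def2-SVP, in electronic energy in the gas phase, lowers the barrier, counted from the complex of the two partners, by 1.2 kcal/mol. In turn, going from B3LYP-D3(BJ)/def2-SVP to ωB97X-D/6-311+G(d,p)//B3LYP-D3(BJ)/def2-SVP, in electronic energy in the gas phase, raises the barrier, counted from the complex of the two partners, by 4.2 kcal/mol.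

What does a surrounding medium do? For acetonitrile, going from the gas phase to a conductor-like polarizable continuum model of acetonitrile at B3LYP-D3(BJ)/def2-SVP, in electronic energy, raises the barrier, counted from the complex of the two partners, by 1.1 kcal/mol, and going from the gas phase to the SMD (solvation model based on density) continuum model of acetonitrile at B3LYP-D3(BJ)/def2-SVP, in electronic energy, moves the barrier, counted from the complex of the two partners, by 0.8 kcal/mol, which counts as about the same. For toluene, going from the gas phase to a conductor-like polarizable continuum model of toluene at B3LYP-D3(BJ)/def2-SVP, in electronic energy, moves the barrier, counted from the complex of the two partners, by 0.6 kcal/mol, which counts as about the same, and going from the gas phase to the SMD (solvation model based on density) continuum model of toluene at B3LYP-D3(BJ)/def2-SVP, in electronic energy, moves the barrier, counted from the complex of the two partners, by 0.4 kcal/mol, which counts as about the same.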